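On seeing the two structures, the forecaster thought of a ring closure in which a five-membered oxygen heterocycle lends four carbons and an alkene lends two. The drawn reaction is `CO[c:2]1o[cH:1][cH:6][cH:3]1.CO/[CH:4]=[CH:8]/C#N>>CO[C@:2]12O[C@H:1]([CH:6]=[CH:3]1)[C@H:8](C#N)[C@H:4]2OC`, and partner A is `CO[c:2]1[cH:3][cH:6][cH:1]o1`, which bears C1, C2, C3 and C6, and partner B is `CO/[CH:4]=[CH:8]/C#N`, which bears C4 and C8. As drawn, C2-C4 forms and C1-C8 forms, and the ring oxygen of the heterocycle ends as a bridge over the bicyclic product `CO[C@@H:4]1[C@@H:8](C#N)[C@H:1]2[CH:6]=[CH:3][C@:2]1(OC)O2`. C2 bears a methoxy group, C4 bears a second one, and C8 bears the cyano group.

The forecaster reasoned that the heterocycle would have to surrender part of its cyclic stabilisation on the way up, and that this should make the climb harder than for an open chain of four carbons. It reasoned further that the methoxy group on C2 should push electron density toward C1. The alkene was thought to be polarised by its two substituents, with C4 expected to be the poorer in electrons and C8 the richer. The forecaster concluded that the more nucleophilic end of the four-carbon unit would meet the less electrophilic carbon of the alkene, so that the pairing of the two partners should be weak. It also argued that the two carbons carrying methoxy groups would be reluctant to join. From both arguments the forecaster expected C2-C4 to be clearly the longer of the two new bonds at the saddle point, with C1-C8 the shorter. The forecaster judged the alkene to be only weakly activated, and it expected a fairly demanding barrier for a ring closure of this type. The forecaster assumed that the reaction would release little energy, and it inferred that the saddle point should come before the midpoint of the path, with the new bonds still long.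

The geometry comes first. In the optimised endo saddle point the reacting atoms form a ring of six atoms. Within that ring the calculation finds C2-C4 measuring 2.06 Å at the transition state. For this bond, the forecast of 2.50 Å for C2-C4 came out 0.44 Å too long. The other new bond appears as C1-C8 measuring 2.09 Å. The forecast of 2.15 Å for C1-C8 came out 0.06 Å too long, which counts as a hit. For reference, the finished molecule has C2-C4 measuring 1.59 Å at the product end of the path and C1-C8 measuring 1.58 Å.

How far the bonding has come is a separate question from distance, and it needs a convention: bond orders are Wiberg bond orders in the IAO basis and charges are IAO charges, at B3LYP-D3(BJ)/def2-SVP. By that count the bond order of C2-C4 at the transition state, 0.45, and that of C1-C8, 0.45, are about the same. The computed path adds that along the path C2-C4 and C1-C8 change together, and the analysis assigns a synchronicity of 0.99 at the transition state. Among the bonds that only change their order, the saddle point carries a bond order of 1.60 for C3-C6 at the transition state and a bond order of 1.24 for C4-C8. As for the flow of charge between the molecules, partner A has given up 0.17 e of charge at the transition state. The frontier orbitals of the separate molecules can be set beside this: the gap from the HOMO of partner B to the LUMO of partner A at B3LYP-D3(BJ)/def2-SVP, 7.6 eV, is larger than the gap from the HOMO of partner A to the LUMO of partner B at B3LYP-D3(BJ)/def2-SVP, 4.7 eV. Turning to the forming bonds as a pair, on average the two forming bonds stand at 49% of their change in bond order at the transition state. Regarding the position of the saddle point on the path, the blind forecast that the transition state would be early does not hold: the transition state is central.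

Energies remain, and their convention is stated once: what follows is electronic energy at M06-2X/def2-TZVP on geometries from B3LYP-D3(BJ)/def2-SVP in the gas phase wherever nothing else is named, with each barrier counted from the separated molecules. A decomposition of the climb is available at the level of the geometries. It charges 28.3 kcal/mol of electronic energy to distort partner A into its transition-state shape at B3LYP-D3(BJ)/def2-SVP in the gas phase. The alkene requires 21.6 kcal/mol of electronic energy to distort partner B into its transition-state shape at B3LYP-D3(BJ)/def2-SVP in the gas phase. Against these two costs stands an electronic interaction energy of -25.9 kcal/mol between the two distorted partners at the transition state at B3LYP-D3(BJ)/def2-SVP in the gas phase. The overall change from one side of the equation to the other is a reaction energy in electronic energy between the separate, relaxed molecules of the two sides at M06-2X/def2-TZVP//B3LYP-D3(BJ)/def2-SVP in the gas phase that comes to -5.5 kcal/mol. On the geometry level itself the calculation yields a barrier of 24.1 kcal/mol in electronic energy above the separated molecules at B3LYP-D3(BJ)/def2-SVP in the gas phase. The refined single-point energy leads to a barrier of 28.0 kcal/mol in electronic energy above the separated molecules at M06-2X/def2-TZVP//B3LYP-D3(BJ)/def2-SVP in the gas phase. On that height, the blind forecast of 25.0 kcal/mol for the barrier in electronic energy above the separated molecules at M06-2X/def2-TZVP//B3LYP-D3(BJ)/def2-SVP in the gas phase came out 3.0 kcal/mol too low.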